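Let us start with what the forecaster could see, and what not. It had the drawn structures, the list of bonds that change, and the question. It had no energy, no length and no bond order from any calculation.

Look at the reactant yourself, `C[C@@H]1OC[C@H:4]([CH3:2])[O:7]1`. It is a ring of five atoms with two oxygens in it. C4 is a ring carbon that carries the hydrogen H4 and the methyl carbon C2, and its ring neighbour on one side is O7. What has to happen? In the products `C[C@@H]1OC[C-:4]=[O+:7]1` and `[CH4:2]`, the methyl group and the hydrogen have both left the same carbon. C2-C4 breaks. C4-H4 breaks. C2-H4 forms, and that gives methane. C2, C4 and H4 are the three atoms of the ring at the transition state. C4 stays in the five-membered ring with two neighbours, and it is drawn with a negative formal charge and a double bond to a positively charged O7.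

How did the forecaster reason from there? The forecaster reasoned that two bonds at C4 are given up while one new bond is made. It thought the carbon left over would be costly even with O7 next to it. On that ground it expected a transition state that looks like the products. The forecaster pictured the methyl group swinging round to collect the hydrogen. It expected the bond from C4 to the methyl carbon to be stretched past an ordinary single bond by then. The hydrogen, it thought, would still bridge both carbons, and its old bond to C4 should already be clearly elongated. For the barrier the forecaster argued from that product-like geometry and from the cost of the products, and it guessed a value of the kind it held to be usual for methane leaving an oxygen-bearing carbon.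

Now the geometry that the calculation gives. At the start you find C2-C4 measuring 1.52 Å at the reactant end of the path and C4-H4 measuring 1.10 Å. The saddle point has 1.47 Å for C2-H4 and 1.19 Å for C4-H4 and 2.26 Å for C2-C4 at the transition state. Where does the hydrogen sit between its two carbons? The calculation gives a plain comparison: C4-H4 at the transition state, 1.19 Å, is shorter than C2-H4, 1.47 Å.

How far have the bonds changed at that point? A word on definitions before that: the charges are IAO charges and the bond orders are of Wiberg's kind, in the IAO basis, at B3LYP-D3(BJ)/def2-SVP. In these terms the calculation finds that C2-C4 stands at 43% of its change in bond order at the transition state, and that C4-H4 stands at 29% of its change in bond order. For the new bond of methane, C2-H4 stands at 28% of its change in bond order. Over the set, the three forming and breaking bonds have made 33% of their change in bond order on average. The bond to the oxygen also responds, and the calculation gives C4-O7 with a bond order of 1.19. As for the course of the path, along the path the bonds change in one stage.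

You also want to see where the charge goes. On the methyl carbon the calculation gives a charge of -0.39 e on C2 at the reactant end of the path and a charge of -0.51 e on C2 at the transition state. On the hydrogen it gives a charge of 0.12 e on H4 at the reactant end of the path and a charge of 0.20 e on H4 at the transition state.

Only now do we need an energy, and its convention comes with it: energies are given in electronic energy at ωB97M-V/def2-TZVP//B3LYP-D3(BJ)/def2-SVP in the gas phase, unless something else is named, and a barrier is counted from the minimum at the reactant end of the path. How high is the climb? The calculation gives an 86.5 kcal/mol barrier in electronic energy above the minimum at the reactant end of the path at ωB97M-V/def2-TZVP//B3LYP-D3(BJ)/def2-SVP in the gas phase. For the step from end to end it gives a reaction energy of 55.7 kcal/mol in electronic energy between the minima at the two ends of the path at ωB97M-V/def2-TZVP//B3LYP-D3(BJ)/def2-SVP in the gas phase.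

That leaves the guesses, one at a time. On the bond to the methyl group: the blind forecast of 2.25 Å for C2-C4 at the transition state came out 0.01 Å too short, which counts as a hit. On the old bond to the hydrogen: the forecast of 1.40 Å for C4-H4 came out 0.21 Å too long. On the look of the saddle point: the blind forecast that the transition state would be late does not hold: this is an early transition state. On the height: the blind forecast of 85.0 kcal/mol for the barrier in electronic energy above the minimum at the reactant end of the path at ωB97M-V/def2-TZVP//B3LYP-D3(BJ)/def2-SVP in the gas phase came out 1.5 kcal/mol too low, which counts as a hit.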